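The first thought on seeing the structures was that two molecules become one here: `[CH:9]#[N+:4][S-:7].CCO[C:6]1=[CH:1]CCC1>>CCO[C@@:6]12CCC[C@@H:1]1[S:7][N:4]=[CH:9]2`. As drawn, from left to right, this step is a 1,3-dipolar cycloaddition of a nitrile sulfide to an alkene. Partner A is `[CH:9]#[N+:4][S-:7]`, which bears N4, S7 and C9, and partner B is `CCO[C:6]1=[CH:1]CCC1`, which bears C1 and C6.

What do the drawings themselves say? In partner A three heavy atoms form a chain, with N4 in the middle, C9 at one end and S7 at the other. C9 carries a hydrogen and is triple-bonded to N4. Partner B is a five-membered carbon ring with an ethoxy group. Its double bond joins C6 and C1, and the ethoxy group stands on C6. As drawn, C9-C6 forms and S7-C1 forms, while the C6-C1 bond drops to a single bond and the C9-N4 bond drops from a triple to a double bond. The product holds a new five-membered ring of sulfur, nitrogen and three carbons, fused to the old ring.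

How should the two new bonds grow? The forecaster pictured both of them forming in a single transition state. It reasoned that they need not form to the same extent. The forecaster argued that the highest occupied orbital of partner B should lean toward C6 (a mistake, since the ethoxy group makes it lean toward C1) and that the empty orbital of partner A should sit mainly on C9. It concluded that this interaction would build C9-C6 and that this bond should be noticeably the more advanced one.

What lengths should that give? The forecaster expected the C9-C6 contact to be a stretched carbon-carbon approach. The forecaster reasoned that sulfur is soft and large and forms long bonds in any case, so the S7-C1 contact should stay long.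

What should the transition state look like, and how high should it lie? A strongly exothermic step with one bond advanced and the other barely begun should have a central transition state, the forecaster concluded. The forecaster reasoned that the polarity match was imperfect and that the climb should still be reasonably easy, and it guessed a figure for the barrier above the complex.

Now the calculation, starting with the carbon atoms C9 and C6. The closed ring has a C9-C6 distance of 1.52 Å at the product end of the path. On the way there, the optimised saddle point has a C9-C6 distance of 2.14 Å at the transition state. The forecast of 2.20 Å for C9-C6 is 0.06 Å longer than the calculated value and counts as a hit.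

The sulfur end is the next question. For S7 and C1, the closed ring holds an S7-C1 distance of 1.85 Å at the product end of the path. At the saddle point the optimised structure holds an S7-C1 distance of 2.83 Å at the transition state. The forecast of 2.65 Å for S7-C1 is 0.18 Å shorter than the calculated value.

How does charge sit on the reacting atoms along the way? The charges are IAO charges and the bond orders are of Wiberg's kind, in the IAO basis, at B3LYP-D3(BJ)/def2-SVP. S7 carries -0.09 e on S7 at the reactant end of the path and then -0.02 e on S7 at the transition state. C1 carries -0.24 e on C1 at the reactant end of the path and then -0.18 e on C1 at the transition state.

How far has the bonding come at the saddle point? The new bonds stand at C9-C6 with a bond order of 0.33 and S7-C1 with a bond order of 0.25. Among the bonds already drawn in the partners, the calculation has C9-N4 with a bond order of 2.20 and C6-C1 with a bond order of 1.47. C9-C6 has covered 34% of the way to its product bond order, and S7-C1 has covered 26% of the way to its product bond order. The two forming bonds have made 30% of their change in bond order on average. The blind forecast that the transition state would be central does not hold: the saddle point is early.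

Which frontier pair lies closer in energy? The two orbitals of one pairing are the HOMO of partner B at -5.7 eV at B3LYP-D3(BJ)/def2-SVP and the LUMO of partner A at -0.7 eV at B3LYP-D3(BJ)/def2-SVP. The gap from the HOMO of partner A to the LUMO of partner B at B3LYP-D3(BJ)/def2-SVP, 7.3 eV, is larger than the gap from the HOMO of partner B to the LUMO of partner A at B3LYP-D3(BJ)/def2-SVP, 5.1 eV.

That leaves the energies. The level is ωB97M-V/def2-TZVP//B3LYP-D3(BJ)/def2-SVP in the gas phase and the energies are given in electronic energy, unless something else is named; a barrier is counted from the complex of the two partners. Over the whole path the calculation has a reaction energy of -45.6 kcal/mol in electronic energy between the minima at the two ends of the path at ωB97M-V/def2-TZVP//B3LYP-D3(BJ)/def2-SVP in the gas phase. And the height of the pass? Keeping the structures of the saddle point and of the minima on both sides as B3LYP-D3(BJ)/def2-SVP gave them, the barrier in electronic energy above the complex of the two partners in the gas phase is 13.8 kcal/mol at B3LYP-D3(BJ)/def2-SVP, 13.1 kcal/mol at B3LYP-D3(BJ)/6-31G(d), 14.8 kcal/mol at B3LYP-D3(BJ)/def2-TZVP, 17.1 kcal/mol at ωB97X-D/def2-SVP and 17.2 kcal/mol at ωB97M-V/def2-TZVP. The blind forecast of 14.0 kcal/mol for the barrier in electronic energy above the complex of the two partners at ωB97M-V/def2-TZVP//B3LYP-D3(BJ)/def2-SVP in the gas phase lies 3.2 kcal/mol under the calculated value.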